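`C[C@H](C1CCC1)[CH:6]=[O+:9][BH3-:4]`

C6 is a carbonyl carbon: it carries one hydrogen, a double bond to O9 and a neighbouring carbon. That neighbouring carbon bears a hydrogen, a methyl group and a cyclobutyl ring, and its configuration is drawn as fixed. O9 carries the boron atom B4, and B4 carries three hydrogens, one of them named H4. The drawing places a formal positive charge on O9 and a formal negative charge on B4. The reaction as drawn is `C[C@H](C1CCC1)[CH:6]=[O+:9][BH3-:4]>>C[C@H](C1CCC1)[CH2:6][O:9][BH2:4]`.

On the right-hand side the former H4 stands on C6, the formal charges are gone, and O9 keeps B4 with its two remaining hydrogens. Across the arrow, H4-C6 forms and B4-H4 breaks, and C6-O9 drops to a single bond. The carbon next to C6 keeps its drawn configuration, its methyl group and its cyclobutyl ring. Both sides carry the same carbon skeleton, and no atom enters or leaves.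

As drawn, from left to right, this step is a hydride shift from boron to carbon in the Lewis adduct of a borane and a carbonyl compound.

Two conventions apply from here on. Energies are given in electronic energy at B3LYP-D3(BJ)/def2-SVP in the gas phase, unless something else is named, and a barrier is counted from the minimum at the reactant end of the path, and the charges are IAO charges and the bond orders are of Wiberg's kind, in the IAO basis.

The drawing gives no energies and no distances, and it leaves open how high the climb is and how far the bonds have changed at its top. Where on the path does the transition state lie? The transition state is reached at 5% of the stretch of the path in which the bonds change. The atom to watch is H4, bonded to B4 in the reactant and to C6 in the product. The point at 5% of the stretch of the path in which the bonds change has an electronic energy at B3LYP-D3(BJ)/def2-SVP in the gas phase of 15.8 kcal/mol above the minimum at the reactant end of the path, with 2.07 Å for H4-C6 (bond order 0.07), 1.24 Å for B4-H4 (0.87).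

How high does that transition state stand above the reactant end? The climb comes out as a 15.8 kcal/mol barrier in electronic energy above the minimum at the reactant end of the path at B3LYP-D3(BJ)/def2-SVP in the gas phase. Beside it stands a 14.0 kcal/mol barrier in electronic energy above the minimum at the reactant end of the path at ωB97M-V/def2-TZVP//B3LYP-D3(BJ)/def2-SVP in the gas phase.

How far have the two drawn bonds changed in bond order at the transition state? At the transition state the two forming and breaking bonds stand, on average, at 7% of their change in bond order; under 40% counts as early and over 60% as late, so it is early; the per cent of the stretch measures something else, the place on the way. The path has a single stage.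

How do H4-C6 and B4-H4 stand on the product side of the transition state? The point at 74% of the stretch of the path in which the bonds change has an electronic energy at B3LYP-D3(BJ)/def2-SVP in the gas phase of 8.6 kcal/mol below the minimum at the reactant end of the path, with 1.14 Å for H4-C6 (bond order 0.80), 1.75 Å for B4-H4 (0.11). At 74% of that stretch the path is not yet at its end: the energy there lies 28.4 kcal/mol above the minimum at the product end of the path. The step has a reaction energy of -37.0 kcal/mol in electronic energy between the minima at the two ends of the path at B3LYP-D3(BJ)/def2-SVP in the gas phase.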